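`C[C:6](C)=[C:2]=O.C[Si](C)(C)[C:9]#[CH:8]`

Two methyl groups sit on C6 of the ketene `C[C:6](C)=[C:2]=O`, and its neighbour C2 bears no substituent: it is doubly bonded to C6 on one side and to oxygen on the other. In the alkyne `C[Si](C)(C)[C:9]#[CH:8]`, a trimethylsilyl group sits on C9, and C8 is the terminal carbon, with one hydrogen. The reaction as drawn is `C[C:6](C)=[C:2]=O.C[Si](C)(C)[C:9]#[CH:8]>>C[Si](C)(C)[C:9]1=[CH:8][C:2](=O)[C:6]1(C)C`. The step drawn here, read from left to right, is a [2+2] cycloaddition of a ketene with an alkyne to a cyclobutenone. Each molecule brings two carbons to the new ring: C6 and C2 from the ketene, C9 and C8 from the alkyne. Two new bonds form, one at each end of the pair. C6-C9 forms between the dimethyl-substituted carbon of the ketene and the silyl-bearing carbon of the alkyne. C2-C8 forms between the carbon that holds the oxygen and the terminal carbon of the alkyne. Two further bonds change their order. C6-C2, a double bond in the ketene, drops to a single bond. C8-C9, a triple bond in the alkyne, is drawn as a double bond in the product. The carbon-oxygen double bond stays a double bond as drawn, and no bond to silicon or to a methyl group changes. What is new in the product `C[C:6]1(C)[C:2](=O)[CH:8]=[C:9]1[Si](C)(C)C` is a ring of four carbons, running C2, C8, C9, C6: C2 now bears the ketone oxygen, C8 its hydrogen, C9 the trimethylsilyl group and C6 both methyl groups. The silyl-bearing carbon and the ketone carbon stand opposite each other in that ring. Gas phase, electronic energies, barriers from the separated molecules; the geometries come from B3LYP-D3(BJ)/def2-SVP. This step's barrier is 16.9 kcal/mol at B3LYP-D3(BJ)/def2-SVP and 19.9 kcal/mol at B3LYP-D3(BJ)/def2-TZVP: it moves by +3.0 kcal/mol. The class's own record, 33 steps computed alike: a median move of +2.9 kcal/mol, eight of ten from +2.2 kcal/mol to +3.8 kcal/mol: this step lies inside that span. The barrier at B3LYP-D3(BJ)/def2-SVP with the class's median added came within 0.9 kcal/mol of the barrier at B3LYP-D3(BJ)/def2-TZVP in eight of ten or more of these steps: allow for as much on a next step of the class. On this step itself 16.9 kcal/mol with the median added gives 19.8 kcal/mol, 0.1 kcal/mol from the 19.9 kcal/mol at B3LYP-D3(BJ)/def2-TZVP: within that allowance; taken as it is, the barrier at B3LYP-D3(BJ)/def2-SVP misses that at B3LYP-D3(BJ)/def2-TZVP by 3.0 kcal/mol; this step is one of the 33 steps counted.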